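In the step `COc1ccccc1[C:6](=O)[O:4]/[CH:1]=[CH:2]\[C:3](C)=[O:5]>>COc1ccccc1[C:6](=O)[O:5]/[C:3](C)=[CH:2]\[CH:1]=[O:4]`, which atoms change their partners, and how high is the barrier?

O5-C6 has to be made and O4-C6 has to be broken. As drawn, from left to right, this step is a 1,5-shift of an acyl group between the two oxygens of an enol ester of a 1,3-dicarbonyl compound.

Start with the reactant as drawn. C6 is the carbonyl carbon of the acyl group: it has a double bond to its own oxygen, which carries no label, and it stands on a benzene ring of six carbons. The ring carbon next to that attachment carries a methoxy group. C6 is joined by a single bond to O4, and O4 stands on C1. C1 bears one hydrogen and a double bond to C2. C2 bears one hydrogen and a single bond to C3. C3 is a ketone carbon: it bears a methyl group and a double bond to O5. Across the double bond between C1 and C2, O4 and C3 stand on the same side. The chain O4, C1, C2, C3, O5 links the two oxygens through three carbons, and neither molecule carries a formal charge.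

Now the changes. O5-C6 is the new bond, and O4-C6 is lost. C2-C1 drops to a single bond and C3-C2 rises to a double bond. O5-C3 drops to a single bond and C1-O4 rises to a double bond.

In the product the acyl group stands on O5. C3 now bears O5 through a single bond, C2 through a double bond, and its methyl group, with O5 and C1 on the same side of that double bond. C1 is now an aldehyde carbon, with its hydrogen and a double bond to O4.

Counted from the reactant at its lowest located minimum: electronic energies, gas phase, geometries from B3LYP-D3(BJ)/def2-SVP throughout. This step's barrier is 22.4 kcal/mol at M06-2X/def2-TZVP and 19.4 kcal/mol at ωB97M-V/def2-TZVP: it moves by -3.0 kcal/mol. Among the 160 steps of its class computed alike the median move is -2.1 kcal/mol; between -2.6 kcal/mol and -1.7 kcal/mol lie eight of ten: this step lies under the lower end of that span. Add the class's median to a barrier at M06-2X/def2-TZVP: in eight of ten or more of these steps the sum lay within 0.5 kcal/mol of the barrier at ωB97M-V/def2-TZVP; on a next step of the class allow for as much. For this step the sum is 20.3 kcal/mol and the barrier at ωB97M-V/def2-TZVP 19.4 kcal/mol: 0.9 kcal/mol apart, outside the allowance.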